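On the aromatic ring of the reactant in `C(N1C([C@@H](CCCC1)NC(c1ccc(cc1)-c1ccccc1)=O)=O)C(=O)N(c1[c:1]c(ccc1Cl)CN)C[CH:3]=[CH2:8]>>c1ccc(-c2ccc(C(=O)N[C@H]3C(N(CC(N4C[C@H:3]([CH2:8])[c:1]5c(CN)ccc(Cl)c45)=O)CCCC3)=O)cc2)cc1`, C1 is the carbon that carries the unpaired electron. One ring neighbour of C1 bears the aminomethyl group and the other bears a nitrogen atom, and chlorine sits on the next ring carbon beyond the nitrogen-bearing one. That nitrogen also holds an allyl group, in which a methylene carbon joins C3, and C3 is doubly bonded to the terminal carbon C8. The acyl group on the same nitrogen carries a seven-membered lactam ring with a biphenyl amide on it. What happens here is a closure of a five-membered ring by an aryl radical on an allyl group. The drawn product shows which alkene carbon C1 bonds to: C3, the one joined to the methylene on nitrogen. One bond forms, C3-C1. C8-C3 becomes single, and C8 appears as a methylene carbon with the unpaired electron, outside the new ring. How long is the allyl double bond in the reactant, and how long are C3-C1 and C8-C3 at the transition state? The allyl double bond has C8-C3 measuring 1.32 Å at the start of the path. Between the reacting carbons the computation shows a C3-C1 separation of 2.27 Å at the transition state, next to C8-C3 measuring 1.35 Å at the transition state. Two of the bonds at C3 then appear as C8-C3 measuring 1.48 Å at the path's end and C3-C1 measuring 1.53 Å at the path's product end. What is the barrier, and where does the step finish? The scale is gas-phase electronic energy, from the reactant-side minimum. Energies and geometries were produced by a neural network potential, OrbMol v2. For this step the calculation yields a barrier of 5.6 kcal/mol. The step comes out with a reaction energy of -28.2 kcal/mol, from one end of the path to the other. One initial conformer lies behind the barrier. The potential approximates ωB97M-V in def2-TZVPD.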